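How much of the new ring exists at the transition state? I start from the drawing: `C[N-:2][N+:7]#[C:1]C(F)(F)F.C[C:4](c1c(F)c(F)c(F)c(F)c1F)=[O:5]>>C[N:2]1[N:7]=[C:1](C(F)(F)F)[O:5][C@:4]1(C)c1c(F)c(F)c(F)c(F)c1F`. As drawn, from left to right, this step is a 1,3-dipolar cycloaddition of a nitrile imine to a carbonyl group. Partner A is `C[N-:2][N+:7]#[C:1]C(F)(F)F`, which bears C1, N2 and N7, and partner B is `C[C:4](=[O:5])c1c(F)c(F)c(F)c(F)c1F`, which bears C4 and O5.

I read the reacting ends. C1 carries the trifluoromethyl group. N2 carries a methyl group and the formal negative charge. N7, with the formal positive charge, stands between C1 and N2. C4 is the carbonyl carbon, and it carries a methyl group and a pentafluorophenyl group.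

Two bonds form: C1-O5 and N2-C4. They close a five-membered ring of C1, N7, N2, C4 and O5. No bond breaks in the drawing. O5-C4 drops to a single bond. C1-N7 is drawn triple in partner A and double in the product.

How long are the new bonds at the saddle point? The optimised structure has 2.00 Å for C1-O5 and 2.25 Å for N2-C4 at the transition state. The finished ring has C1-O5 measuring 1.36 Å at the product end of the path and N2-C4 measuring 1.49 Å.

Lengths alone leave me short of a measure of progress. By bond order is meant the Wiberg bond order in the IAO basis, by charge the IAO charge, at B3LYP-D3(BJ)/def2-SVP. Does one new bond run ahead of the other? C1-O5 has made 28% of its change in bond order at the transition state. N2-C4 has made 25% of its change in bond order. At the transition state, C1-O5 and N2-C4 are about equally far along. I place the saddle point on the path now: the transition state is early.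

Which partner gives electrons? Partner A has given up 0.07 e of charge at the transition state. Partner B has taken up 0.07 e of charge at the transition state. I compare the two orbital pairings next, and the gap from the HOMO of partner A to the LUMO of partner B at B3LYP-D3(BJ)/def2-SVP, 4.8 eV, is smaller than the gap from the HOMO of partner B to the LUMO of partner A at B3LYP-D3(BJ)/def2-SVP, 6.0 eV.

Now the cost. What follows is free energy (harmonic, 1 M) at ωB97M-V/def2-TZVP on geometries from B3LYP-D3(BJ)/def2-SVP in the gas phase, with each barrier counted from the separated molecules, wherever nothing else is named. Which partner pays for bending into shape? The electronic distortion energy of partner B at B3LYP-D3(BJ)/def2-SVP in the gas phase, 4.6 kcal/mol, is smaller than that of partner A, 17.7 kcal/mol. I balance that against the attraction between the partners: the 17.7 kcal/mol of electronic energy to distort partner A, the 4.6 kcal/mol of electronic energy to distort partner B and the electronic interaction energy of -19.4 kcal/mol between them add up to the barrier of 2.9 kcal/mol in electronic energy above the separated molecules at B3LYP-D3(BJ)/def2-SVP in the gas phase.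

How high is the climb in free energy? The calculation gives a barrier of 21.2 kcal/mol at ωB97M-V/def2-TZVP//B3LYP-D3(BJ)/def2-SVP in the gas phase, in free energy (harmonic, 1 M), above the separated molecules. Where does the step end? The ring closes with a -36.4 kcal/mol reaction energy at ωB97M-V/def2-TZVP//B3LYP-D3(BJ)/def2-SVP in the gas phase, in free energy (harmonic, 1 M), between the separate, relaxed molecules of the two sides.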